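`C[Si](C)(C)/[CH:9]=[CH:1]/[CH2:3][Si:8](F)(F)F>>C[Si](C)(C)[C@H:9]([CH:1]=[CH2:3])[Si:8](F)(F)F`

`C/[CH:9]=[CH:1]/[CH2:3][Si:8](F)(F)F>>C[C@H:9]([CH:1]=[CH2:3])[Si:8](F)(F)F`

One class holds both reactions shown: taken from left to right as drawn, either one is a 1,3-silyl shift of an allylsilane.

The trimethylsilyl member and the methyl member share one frame: a chain of three carbons, C3, C1 and C9, and a trifluorosilyl group whose silicon is Si8. On the left-hand side of each reaction, Si8 is bonded to the methylene carbon C3 at one end of the chain, and C1 and C9 are joined by a double bond. On the right-hand side, Si8 is bonded to C9, and C3 is the methylene end of a vinyl group that is attached to C9 through C1. The bond Si8-C9 forms and the bond Si8-C3 breaks. C3-C1 rises to a double bond, and C1-C9 drops to a single bond. The one group that is changed is the substituent on C9: a trimethylsilyl group, bonded through its silicon, in the trimethylsilyl member, and a methyl group in the methyl member. On both sides of each reaction this group stands directly on C9, an atom whose bonds change. On the left-hand side C9 is an alkene carbon; on the right-hand side it is a saturated carbon bearing Si8.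

The same structures, those optimised in the gas phase, are used in both media; two reaction energies within 1.0 kcal/mol of each other are too close to call; otherwise the more negative one is named as the lower; right-hand side less left-hand side, taken between the reactant and the product, each at its lowest located minimum: that is either member's reaction energy; the level B3LYP-D3(BJ)/def2-SVP and electronic energy are common to the four reaction energies.

For the reaction energy in the gas phase the calculation returns -4.1 kcal/mol for the trimethylsilyl member and 3.6 kcal/mol for the methyl member; the difference comes to 7.7 kcal/mol, and the lower value belongs to the trimethylsilyl member.

The trimethylsilyl member's reaction energy in a conductor-like polarizable continuum model of toluene amounts to -4.1 kcal/mol, the methyl member's to 3.7 kcal/mol; the two differ by 7.8 kcal/mol, with the trimethylsilyl member the lower.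

The methyl member's reaction energy less the trimethylsilyl member's equals the energy of an exchange on paper, in which the methyl member's reaction runs forwards and the trimethylsilyl member's backwards.

The shifts from the gas phase to the conductor-like model of toluene are 0.0 kcal/mol (the trimethylsilyl member) and +0.1 kcal/mol (the methyl member): the difference goes from +7.7 kcal/mol to +7.8 kcal/mol, a change of 0.1 kcal/mol.

In this class, where 241 pairs of 183 reactions are counted, signs aside, the median is 0.1 kcal/mol for a reaction energy's shift and 0.1 kcal/mol for a difference's change, and 0.3 kcal/mol bounds the change in eight pairs out of ten; for the 133 pairs that can be ranked in the gas phase, the ranking in the conductor-like model of toluene is the same in 127, reversed in none and too close to call in 6; this pair was itself counted.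

In the case of one more pair from this class, the difference in the gas phase serves as the estimate in the conductor-like model of toluene, to within 0.3 kcal/mol eight times out of ten; the ranking is kept in 127 of 133 ranked pairs; for a single reaction energy the median shift, 0.1 kcal/mol, is not above the 0.1 kcal/mol by which a difference changes; the 0.3 kcal/mol reflects how the differences scatter, not how accurate the continuum model is.

For this pair the rule is off by 0.1 kcal/mol, a miss within the 0.3 kcal/mol that covers eight pairs in ten; and the trimethylsilyl member keeps the lower reaction energy from the gas phase to the conductor-like model of toluene.

How often such an estimate holds was counted on some computed cases of the class; for further cases it may hold less often.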